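The forecaster had the drawn structures, the bonds that change, the level, the medium and the question that was asked; it had no number of the calculation. The step as drawn is `C[Si](C)(C)C[C:4]1=[CH:6][CH2:3][N:1]=[N:5][C@H:8]1C>>C[Si](C)(C)C/[C:4](=[CH:8]/C)[CH:6]=[CH2:3].[N:5]#[N:1]`. As drawn, from left to right, this step is a retro-Diels-Alder loss of dinitrogen from a 3,6-dihydropyridazine to a diene.

The ring of the reactant has six atoms: C4, C6, C3, N1, N5 and C8. N1 and N5 are joined by a double bond, and so are C4 and C6. C3 is a ring methylene joined to N1 and C6. C8 carries one hydrogen, a methyl group and N5, and it is joined to C4, which bears the trimethylsilylmethyl group. Two bonds break, C3-N1 and C8-N5, and the two nitrogen atoms leave as dinitrogen. On the product side stands a diene that keeps the methyl group on C8 and the trimethylsilylmethyl group on C4.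

The forecaster reasoned that dinitrogen was an exceptionally stable leaving group and that the ring was poised for cleavage. It expected a barrier set by how far the two carbon-nitrogen bonds had to stretch. The two bonds were not expected to stretch equally. The forecaster argued that C8 would tolerate radical or partial positive character better than the primary C3 because it was a secondary center. It reasoned, mistakenly, that the trimethylsilylmethyl group on C4 would reinforce that asymmetry by stabilizing positive character along C8-C4; in fact, positive character at C8 would be shared with C6, not with C4, the middle carbon of that allyl unit. The forecaster concluded that C8-N5 should be the longer of the two bonds at the transition state. It reasoned that a strongly exothermic step should have a transition state resembling the reactant. It expected carbon-nitrogen bonds stretched but far from broken, a nitrogen-nitrogen bond only starting to shorten and a diene still largely localized. It judged the position to be early.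

The calculation starts from the two carbon-nitrogen bonds, each taken from one end of the path to the saddle point. The path starts with C8-N5 at 1.50 Å at the reactant end of the path, and it passes through C8-N5 at 1.86 Å at the transition state. The forecast of 2.25 Å for C8-N5 came out 0.39 Å too long. On the other side of the ring, the path starts with C3-N1 at 1.50 Å at the reactant end of the path and passes through C3-N1 at 1.87 Å at the transition state. The forecast of 2.05 Å for C3-N1 came out 0.18 Å too long. C8-N5 at the transition state, 1.86 Å, and C3-N1, 1.87 Å, are about the same.

How high is the climb to this structure, and what does the whole step release? Unless something else is named, an energy here is an electronic energy with zero-point energy at ωB97M-V/def2-TZVP on geometries from B3LYP-D3(BJ)/def2-SVP in the gas phase, and a barrier is counted from the reactant at its lowest located minimum. Across the step the calculation gives a -38.2 kcal/mol reaction energy in electronic energy with zero-point energy between the separate, relaxed molecules of the two sides at ωB97M-V/def2-TZVP//B3LYP-D3(BJ)/def2-SVP in the gas phase. With the saddle point and the minima on both sides kept as optimised at B3LYP-D3(BJ)/def2-SVP, the barrier in electronic energy with zero-point energy above the reactant at its lowest located minimum in the gas phase comes to 11.0 kcal/mol at B3LYP-D3(BJ)/def2-SVP, 14.4 kcal/mol at M06-2X/6-31G(d), 14.1 kcal/mol at M06-2X/def2-TZVP, 15.5 kcal/mol at PBE0-D3(BJ)/def2-SVP and 15.2 kcal/mol at ωB97M-V/def2-TZVP. The blind forecast of 27.0 kcal/mol for the barrier in electronic energy with zero-point energy above the reactant at its lowest located minimum at ωB97M-V/def2-TZVP//B3LYP-D3(BJ)/def2-SVP in the gas phase came out 11.8 kcal/mol too high.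

What remains is the look of the transition state, bond by bond. By bond order is meant the Wiberg bond order in the IAO basis, by charge the IAO charge, at B3LYP-D3(BJ)/def2-SVP. The two breaking bonds stand at C8-N5 with a bond order of 0.56 at the transition state and C3-N1 with a bond order of 0.56. The carbon skeleton has C8-C4 with a bond order of 1.23 and C6-C3 with a bond order of 1.30. The nitrogen pair has N1-N5 with a bond order of 2.36, and the middle of the skeleton has C4-C6 with a bond order of 1.53. Along the path the bonds change in one stage, and along the path C3-N1 and C8-N5 change together. C8-N5 has made 41% of its change in bond order at the transition state, and C3-N1 has made 42% of its change in bond order. At the transition state, C3-N1 and C8-N5 are about equally far along, with a synchronicity of 0.98 at the transition state. On average the two breaking bonds stand at 41% of their change in bond order at the transition state. The blind forecast that the transition state would be early does not hold: the transition state is central.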